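Two bonds to track in `c1ccc(CC[S@H+:4][SiH2-:2])cc1>>c1ccc(CC[S:4][SiH3:2])cc1`: S4-H4 breaks and Si2-H4 forms. Reading the drawing, S4 carries a formal plus charge and Si2 a formal minus on the left, and neither atom has a formal charge on the right. Si2 holds two hydrogens on the left and three on the right, counting the former H4. S4 and Si2 stay joined on both sides, and the phenyl ring with its two-carbon chain on S4 is drawn alike throughout. So the whole drawn change is one hydrogen moving between two neighbouring atoms.

The step drawn here, read from left to right, is a shift of a hydrogen from sulfur to silicon in the Lewis adduct of a silylene with a single thiol molecule, the second half of the insertion into the S-H bond, computed in the gas phase.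

Note to self on the structures: the saddle point and the minima on both sides were optimised at B3LYP-D3(BJ)/def2-SVP, and every other level below is a single point on those structures. Open questions: how high is the barrier for this hydrogen shift, how far does that number differ from level to level, and what does the reaction energy do across the same levels?

The setting, unless another is named: electronic energy, B3LYP-D3(BJ)/def2-SVP, the gas phase, with a barrier measured from the reactant at its lowest located minimum.

Taking H4 from S4 to Si2 costs a barrier that comes to 17.9 kcal/mol in electronic energy above the reactant at its lowest located minimum at B3LYP-D3(BJ)/def2-SVP in the gas phase. The first single point gives a barrier that comes to 18.0 kcal/mol in electronic energy above the reactant at its lowest located minimum at B3LYP/def2-SVP//B3LYP-D3(BJ)/def2-SVP in the gas phase. Then comes a barrier that comes to 20.1 kcal/mol in electronic energy above the reactant at its lowest located minimum at B3LYP-D3(BJ)/6-31G(d)//B3LYP-D3(BJ)/def2-SVP in the gas phase. Next on my list is a barrier that comes to 19.3 kcal/mol in electronic energy above the reactant at its lowest located minimum at ωB97X-D/def2-SVP//B3LYP-D3(BJ)/def2-SVP in the gas phase. The last entry is a barrier that comes to 19.9 kcal/mol in electronic energy above the reactant at its lowest located minimum at ωB97X-D/6-311+G(d,p)//B3LYP-D3(BJ)/def2-SVP in the gas phase.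

Now the far end of the path, the neutral product with the former H4 on Si2. The optimised pair of minima carries a -42.1 kcal/mol reaction energy in electronic energy between the reactant and the product, each at its lowest located minimum at B3LYP-D3(BJ)/def2-SVP in the gas phase. The first single point gives a -41.6 kcal/mol reaction energy in electronic energy between the reactant and the product, each at its lowest located minimum at B3LYP/def2-SVP//B3LYP-D3(BJ)/def2-SVP in the gas phase. Then comes a -43.1 kcal/mol reaction energy in electronic energy between the reactant and the product, each at its lowest located minimum at B3LYP-D3(BJ)/6-31G(d)//B3LYP-D3(BJ)/def2-SVP in the gas phase. Next on my list is a -45.2 kcal/mol reaction energy in electronic energy between the reactant and the product, each at its lowest located minimum at ωB97X-D/def2-SVP//B3LYP-D3(BJ)/def2-SVP in the gas phase. The last entry is a -44.9 kcal/mol reaction energy in electronic energy between the reactant and the product, each at its lowest located minimum at ωB97X-D/6-311+G(d,p)//B3LYP-D3(BJ)/def2-SVP in the gas phase.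

Back to the barrier, to write down each shift in the same order. The dispersion term gets its own line: at B3LYP-D3(BJ)/def2-SVP, in electronic energy, the D3(BJ) dispersion term moves the barrier, counted from the reactant at its lowest located minimum, by 0.1 kcal/mol: the two values count as about the same. For the next entry, in electronic energy in the gas phase, the change from B3LYP-D3(BJ)/def2-SVP to B3LYP-D3(BJ)/6-31G(d)//B3LYP-D3(BJ)/def2-SVP raises the barrier, counted from the reactant at its lowest located minimum, by 2.2 kcal/mol. Going on down the list, in electronic energy in the gas phase, the change from B3LYP-D3(BJ)/def2-SVP to ωB97X-D/def2-SVP//B3LYP-D3(BJ)/def2-SVP raises the barrier, counted from the reactant at its lowest located minimum, by 1.4 kcal/mol. And for the final entry, in electronic energy in the gas phase, the change from B3LYP-D3(BJ)/def2-SVP to ωB97X-D/6-311+G(d,p)//B3LYP-D3(BJ)/def2-SVP raises the barrier, counted from the reactant at its lowest located minimum, by 2.0 kcal/mol.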